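Student: Which atoms of these two molecules join, and what does the calculation say of the step between its two sides?

Tutor: Start with the groups that sit on the reacting atoms as drawn: `C1C[N+:8]([O-:7])=[CH:5]C1.FC(F)(F)[N:3]=[CH2:9]>>FC(F)(F)[N:3]1[O:7][N:8]2CCC[C@H:5]2[CH2:9]1`. In the ring molecule, O7 is attached to N8, and N8 is doubly bonded to C5, which bears one hydrogen and a ring methylene. In the open-chain molecule, the trifluoromethyl group stands on N3, and N3 is doubly bonded to C9, a methylene end. As drawn, from left to right, this step is a 1,3-dipolar cycloaddition of a nitrone to an imine. This way round is one of two ways in which these two partners could add; calculation alone does not settle which way such partners take in an experiment. The ring of the left-hand molecule has five members: N8, C5 and three methylene groups. O7 carries a formal negative charge and N8 a formal positive charge. On the product side, two bonds are new: C5-C9 forms between the ring carbon and the methylene end, and O7-N3 forms between the oxygen and the nitrogen bearing the trifluoromethyl group. C5-N8 drops to a single bond, and C9-N3 drops to a single bond. The formal charges on O7 and N8 are gone. The product is one neutral molecule of two five-membered rings sharing the C5-N8 bond, and the new ring runs N3, O7, N8, C5, C9. C5 has four different neighbours there, N8, C9, a ring methylene and its hydrogen, and it is drawn with one fixed configuration.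

One set of geometries, optimised at B3LYP-D3(BJ)/def2-SVP, serves both levels; by reaction energy is meant the difference between the separate, relaxed molecules of the two sides; the comparison is of electronic energies in the gas phase. For this step the calculation gives a reaction energy of 2.9 kcal/mol at B3LYP-D3(BJ)/def2-SVP and of -0.5 kcal/mol at ωB97M-V/def2-TZVP: a shift of -3.4 kcal/mol; the reaction energy's sign turns between the two levels. Among the 73 steps counted for this class, the same change of level shifts the reaction energy by -2.9 kcal/mol in the median, by -5.4 kcal/mol to -1.5 kcal/mol in eight of ten; this step, not one of those counted, lies inside that span. On a further step of the class, the class's rule gives that step's reaction energy at ωB97M-V/def2-TZVP as the one at B3LYP-D3(BJ)/def2-SVP less 2.9 kcal/mol, usually to within 2.5 kcal/mol (how far that span reaches from its median); it is the shift's spread that the margin measures: how near either level comes to the true value is another matter. This step by the rule: 2.9 kcal/mol less 2.9 kcal/mol comes to 0.0 kcal/mol; the value computed at ωB97M-V/def2-TZVP is -0.5 kcal/mol, 0.5 kcal/mol away, inside the margin.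

How often such an estimate holds was counted on some computed cases of the class; for further cases it may hold less often.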